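`O=[c:2]1[o:4][n:5][c:1](-[c:7]2ccc(-c3ccco3)cc2)[o:9]1`

Ring first. C2 carries the exocyclic carbonyl oxygen and sits between O4 and O9. O4 is bonded to N5, N5 to C1, and C1 back to O9, so the ring has five atoms. C1 also bears the aryl group through C7, a benzene ring with a furan ring para to C7. The reaction as drawn: `O=[c:2]1[o:4][n:5][c:1](-[c:7]2ccc(-c3ccco3)cc2)[o:9]1>>O=[C:2]=[O:4].c1coc(-c2cc[c:7]([N:5]=[C:1]=[O:9])cc2)c1`. As drawn, from left to right, this step is a loss of carbon dioxide from a dioxazolone to an isocyanate (the Lossen type). From the drawing: C7-N5 forms, while C7-C1, N5-O4 and C2-O9 break. So C7 moves from C1 to N5, C2 leaves with O4 and its carbonyl oxygen as carbon dioxide, and C1 stays bonded to N5 and O9 in the isocyanate.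

The forecaster reasoned that N5-O4 would be the weakest link. It expected that cleavage to be coupled to the loss of carbon dioxide through C2-O9. The forecaster thought these two cleavages would define the transition state. It reasoned that C7-N5 would form only once the nitrogen had been freed. So C2-O9 should change before C7-N5. The forecaster pictured one transition state on a path in two stages: fragmentation, then migration. It judged the transition state central because N5-O4 and C2-O9 should be stretched while the aryl group should still sit on C1. It also guessed a figure for the barrier.

For everything below, energies are given in electronic energy at B3LYP-D3(BJ)/def2-SVP in the gas phase, unless something else is named, and a barrier is counted from the minimum at the reactant end of the path. Bond orders are Wiberg bond orders in the IAO basis.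

Watch N5-O4 and C2-O9 here: at 25% of the stretch of the path in which the bonds change the electronic energy at B3LYP-D3(BJ)/def2-SVP in the gas phase is 38.9 kcal/mol above the minimum at the reactant end of the path, with C7-N5 at 2.22 Å (bond order 0.10), C7-C1 at 1.51 Å (0.91), N5-O4 at 1.82 Å (0.55), C2-O9 at 1.89 Å (0.40). Where does the transition state lie? The transition state lies at 33% of the stretch of the path in which the bonds change. The blind forecast that the transition state would be central holds: the four forming and breaking bonds have made 44% of their change in bond order at the transition state, on average: by that measure (under 40% early, over 60% late) it is central; where it lies on the way, in per cent of the stretch, is another measure.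

How high is that saddle point? The calculation gives a barrier of 45.2 kcal/mol in electronic energy above the minimum at the reactant end of the path at ωB97M-V/def2-TZVP//B3LYP-D3(BJ)/def2-SVP in the gas phase. Beside it stands a barrier of 41.8 kcal/mol in electronic energy above the minimum at the reactant end of the path at B3LYP-D3(BJ)/def2-SVP in the gas phase. The blind forecast of 30.0 kcal/mol for the barrier in electronic energy above the minimum at the reactant end of the path at B3LYP-D3(BJ)/def2-SVP in the gas phase was 11.8 kcal/mol too low.

Do the bonds change together or one after the other? The blind forecast that C2-O9 would change before C7-N5 along the path holds: along the path C2-O9 changes before C7-N5. Along the path N5-O4 changes before C7-N5. Take C2-O9 and N5-O4: C2-O9 is half changed at 20% of the stretch of the path in which the bonds change, and N5-O4 is half changed at 27% of that stretch. Then C7-N5 and C7-C1: C7-N5 is half changed at 57% of that stretch, and C7-C1 is half changed at 60% of that stretch. The blind forecast that the path would run in two stages does not hold: along the path the bonds change in one stage.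

Now look at C7-N5 and C7-C1 again: at 99% of the stretch of the path in which the bonds change the electronic energy at B3LYP-D3(BJ)/def2-SVP in the gas phase is 16.7 kcal/mol below the minimum at the reactant end of the path, with C7-N5 at 1.45 Å (bond order 0.93), C7-C1 at 2.06 Å (0.08), N5-O4 at 2.76 Å (0.00), C2-O9 at 2.56 Å (0.01). At 99% of that stretch the path is not yet at its end: the energy there lies 28.4 kcal/mol above the minimum at the product end of the path. The step has a reaction energy in electronic energy between the minima at the two ends of the path at B3LYP-D3(BJ)/def2-SVP in the gas phase that comes to -45.1 kcal/mol.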